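`O=[S@@:3]1[O:9][CH2:4][CH:2]=[CH:8][C@H:7]1C1CC1`

The bonds that must go are C7-S3 and C4-O9, and no bond has to be made between atoms that start apart, in the reaction `O=[S@@:3]1[O:9][CH2:4][CH:2]=[CH:8][C@H:7]1C1CC1>>O=[S:3]=[O:9].C1CC1/[CH:7]=[CH:8]\[CH:2]=[CH2:4]`. As drawn, from left to right, this step is a retro-hetero-Diels-Alder loss of sulfur dioxide from a sultine to a diene.

The reactant `O=[S@@:3]1[O:9][CH2:4][CH:2]=[CH:8][C@H:7]1C1CC1` is a six-membered ring that runs S3, O9, C4, C2, C8, C7 and back to S3. S3 is the ring sulfur: it carries one oxygen outside the ring through a double bond, and it is joined by single bonds to O9 and to C7. C4 is a methylene carbon that stands between O9 and C2. C2 and C8 are the two carbons of the ring's double bond, and each bears one hydrogen. C7 is the ring carbon between C8 and S3; it bears one hydrogen and a cyclopropyl group. Each of S3 and C7 is drawn as a stereocentre.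

The two bonds to be broken thus differ as drawn. C7-S3 joins sulfur to a carbon that carries the cyclopropyl group, and C4-O9 joins oxygen to a methylene carbon with two hydrogens and no further group. The cyclopropyl group is the one substituent on the carbon atoms of the ring, and it stands directly on a reacting atom.

With C7-S3 and C4-O9 gone, the ring has opened into two pieces of one molecule each. On the sulfur side, O9-S3, a single bond in the reactant, rises to a double bond, and the fragment that leaves is sulfur dioxide, `O=S=O`, with its two sulfur-oxygen double bonds. On the carbon side, C7-C8 rises to a double bond, C2-C4 rises to a double bond, and C8-C2 drops to a single bond. The chain of four carbons that remains is the diene `[CH2:4]=[CH:2]/[CH:8]=[CH:7]\C1CC1`. One of its ends, C7, bears the cyclopropyl group unchanged, and the other end, C4, is a plain methylene end. At the saddle point the reacting atoms form a ring of six atoms, and the transition state has the endo shape.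

How far a bond has come means the share that it has made of its change in Wiberg bond order between the path's two ends; energies are electronic, at B3LYP-D3(BJ)/def2-SVP, in the gas phase, counted from the minimum at the reactant end of the path. The step has a barrier of 24.3 kcal/mol and a reaction energy of +7.6 kcal/mol. The saddle point has C7-S3 at 2.33 Å (bond order 0.37) and C4-O9 at 1.92 Å (bond order 0.44). 55%: so far, on the mean, the two breaking bonds have come at the saddle point; over 276 steps of the class, computed alike, the median is 55%, and the middle eight tenths run from 53% to 57%: this step lies inside that span. Cut in two at their median reaction energy, +7.3 kcal/mol, these steps part so: the less uphill half has its saddle points at a median of 54%, the other half at 56%: in this class the bonds have come less far at the saddle points of the less uphill steps; this step is of the more uphill half. Three classes, computed alike and ordered by their median reaction energies, each with that median and, behind it, the median of how far the bonds have come at its saddle points: an intramolecular Diels-Alder reaction, 342 steps: -36.4 kcal/mol, 35%; a transfer of two hydrogens from formic acid to a carbonyl group, drawn as one step, 198 steps: -17.6 kcal/mol, 42%; this step's class, 276 steps: +7.3 kcal/mol, 55%. In this step's class the bonds have come within 2 points of the class's median in eight of ten or more of the steps: so much to allow for on a next step of the class; less far the less uphill that next step is.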